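The bonds first, in `C1O[C@H:6]2[CH2:9][C@@H:7]12>>C1O[CH:6]=[CH:9][CH2:7]1`: C7-H9 forms, C9-H9 breaks, C7-C6 breaks and C9-C6 rises to a double bond. In this step, as in every member of its class, a carbon-hydrogen bond forms, a carbon-carbon bond breaks, a carbon-hydrogen bond breaks and a carbon-carbon single bond becomes a double bond; the members are steps that start from one molecule, all from two public data sets and recomputed here. The class takes in which changing bonds share an atom and leaves out all else in a structure; in size the members go up to 10 non-hydrogen atoms. The reactant, `C1O[C@H:6]2[CH2:9][C@@H:7]12`, is a bicyclic molecule of five heavy atoms, one oxygen and four carbons. C6, C7 and C9 make up a three-membered all-carbon ring. The C7-C6 bond is its edge shared with a four-membered ring, which runs from C6 through the oxygen and an unlabelled methylene carbon to C7. C6 bears the ring oxygen and one hydrogen; C7 bears that methylene carbon and one hydrogen. C9 is a methylene carbon bridging C6 and C7, and H9 is one of its two hydrogens. H9 passes from C9 to C7, and the two rings become one five-membered ring. At the saddle point the reacting atoms form a ring of four atoms. The product, `[CH:9]1=[CH:6]OC[CH2:7]1`, is a dihydrofuran: C6 now bears the oxygen and one hydrogen, C9 bears one hydrogen, and C7 is a methylene carbon carrying the former H9. Electronic energies in the gas phase, barriers from the minimum at the reactant end of the path; both levels on geometries from B3LYP-D3(BJ)/def2-SVP. At B3LYP/def2-SVP this step's barrier is 66.7 kcal/mol, at B3LYP-D3(BJ)/def2-SVP 66.4 kcal/mol: a move by -0.3 kcal/mol. The class's own record, 309 steps computed alike: a median move of -0.2 kcal/mol, eight of ten from -0.6 kcal/mol to +0.3 kcal/mol: this step lies inside that span. In the median the class hardly moves, by -0.2 kcal/mol: what matters is the allowance; for a next step of this class computed alike, add the class's median to its barrier at B3LYP/def2-SVP and allow 0.5 kcal/mol either way for the barrier at B3LYP-D3(BJ)/def2-SVP: eight of ten or more of the counted steps lay inside. Taken as it is, this step's barrier at B3LYP/def2-SVP misses the one at B3LYP-D3(BJ)/def2-SVP by 0.3 kcal/mol; with the median added the sum reads 66.5 kcal/mol and misses by 0.1 kcal/mol: within the allowance. This step belongs to the 309 steps counted.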